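`Br[C:5]#[N+:4][O-:9].CC(C)/[CH:6]=[CH:7]/[N+](=O)[O-]>>CC(C)[C@@H:6]1[C:5](Br)=[N:4][O:9][C@H:7]1[N+](=O)[O-]`

`Br[C:5]#[N+:4][O-:9].CC/[CH:6]=[CH:7]/[N+](=O)[O-]>>CC[C@@H:6]1[C:5](Br)=[N:4][O:9][C@H:7]1[N+](=O)[O-]`

Read from left to right, both reactions drawn here are of one class: each is a 1,3-dipolar cycloaddition of a nitrile oxide to an alkene.

In both the isopropyl member and the ethyl member the same molecule comes in: bromonitrile oxide, a short chain running from bromine through C5 and N4 to O9, with a triple bond between C5 and N4, a formal plus charge on N4 and a formal minus charge on O9. Its partner in each case is an alkene with a nitro group on C7 and an alkyl group on C6, the two groups drawn trans across the C6-C7 double bond. Two new bonds form: C5-C6 and O9-C7. C5-N4 drops to a double bond, and C6-C7 drops to a single bond. No bond breaks as drawn. The one change between the two reactions sits on C6, an atom that takes a new bond. The isopropyl member has a carbon there bearing one hydrogen and two methyl groups; the ethyl member has a methylene there bearing one methyl group. Each product is an isoxazoline: a ring of five atoms, C5, N4, O9, C7 and C6, with bromine on C5, the nitro group on C7 and the isopropyl or ethyl group on C6.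

Either member's barrier starts from the separated molecules; electronic energy and the level B3LYP-D3(BJ)/def2-SVP apply to every barrier here; no structure is optimised anew in the solvent model: the geometries are the gas-phase ones; a gap is called only where it is larger than 1.0 kcal/mol. In the gas phase the calculation gives 4.5 kcal/mol for the isopropyl member and 5.5 kcal/mol for the ethyl member; at 1.0 kcal/mol apart the two are too close to call. In a conductor-like polarizable continuum model of acetonitrile one finds a barrier of 5.9 kcal/mol for the isopropyl member and of 7.0 kcal/mol for the ethyl member: the isopropyl member has the lower barrier, by 1.1 kcal/mol. The barriers move by +1.4 kcal/mol for the isopropyl member and by +1.5 kcal/mol for the ethyl member between the gas phase and the conductor-like model of acetonitrile; the gap, the ethyl member's barrier less the isopropyl member's, goes from +1.0 kcal/mol to +1.1 kcal/mol: a move of 0.1 kcal/mol. Among 781 counted pairs that 884 reactions of the class form, the same change of medium moves a barrier by 1.6 kcal/mol in the median and a pair's gap by 0.3 kcal/mol, sizes without sign; eight of ten gaps move by 0.7 kcal/mol or less; where the gap is called in the gas phase, in 445 pairs, the order holds in the conductor-like model of acetonitrile in 388, turns in 1 and is too close to call in 56; this pair is one of those counted. As for a further pair of this class, carry the gap over from the gas phase to the conductor-like model of acetonitrile unchanged and allow 0.7 kcal/mol, which covers eight cases of ten; against a gap's 0.3 kcal/mol, a barrier's own median move is 1.6 kcal/mol: twice as much or more; the 0.7 kcal/mol comes from the spread of the gaps' moves and says nothing of the error of the continuum model. Worked on this pair: a move of 0.1 kcal/mol, within the allowance of 0.7 kcal/mol; in the gas phase the two are too close to call; in the conductor-like model of acetonitrile the isopropyl member has the lower barrier.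

How often such an estimate holds was counted on some computed cases of the class; for further cases it may hold less often.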